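Take the two molecules as drawn. In `CC[CH:6]=[O:3]` the carbonyl carbon C6 carries an ethyl group and one hydrogen, and O3 is the carbonyl oxygen. In `N[NH:1][NH2:7]` three nitrogens stand in a chain: N1 is the middle one, with one hydrogen, H1, and an amino group on it; N7 is an end nitrogen with two hydrogens, one of them H7. The products show what has to happen. `CC[CH2:6][OH:3]` is the alcohol, and `[H]/[N:7]=[N:1]/N` has a double bond between N1 and N7. So H1 goes to C6 and H7 goes to O3: C6-H1 and O3-H7 form, N1-H1 and N7-H7 break, C6-O3 drops to a single bond and N1-N7 rises to a double bond.

At the saddle point of this step the reacting atoms form a ring of six atoms: C6, O3, H7, N7, N1 and H1. That saddle point and the minima on both sides were optimised at B3LYP-D3(BJ)/def2-SVP in the gas phase; every other level here is a single point on those geometries.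

I want three things from the calculation. How high is this barrier, level by level? How far does the number differ from one level to the next? And where do the products lie against the starting molecules?

Barriers are counted from the separated molecules; unless something else is named they are given in electronic energy, in the gas phase, at B3LYP-D3(BJ)/def2-SVP. For the step as drawn, the calculation arrives at a barrier in electronic energy above the separated molecules at B3LYP-D3(BJ)/def2-SVP in the gas phase that comes to 19.6 kcal/mol. The first single point yields a barrier in electronic energy above the separated molecules at B3LYP/def2-SVP//B3LYP-D3(BJ)/def2-SVP in the gas phase that comes to 24.7 kcal/mol. The second single point brings a barrier in electronic energy above the separated molecules at M06-2X/def2-TZVP//B3LYP-D3(BJ)/def2-SVP in the gas phase that comes to 32.0 kcal/mol.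

Now the balance between the two sides of the reaction. Taking the levels in the same order, the optimisation level gives a reaction energy in electronic energy between the separate, relaxed molecules of the two sides at B3LYP-D3(BJ)/def2-SVP in the gas phase that comes to -7.9 kcal/mol. Next stands a reaction energy in electronic energy between the separate, relaxed molecules of the two sides at B3LYP/def2-SVP//B3LYP-D3(BJ)/def2-SVP in the gas phase that comes to -7.9 kcal/mol. The third entry is a reaction energy in electronic energy between the separate, relaxed molecules of the two sides at M06-2X/def2-TZVP//B3LYP-D3(BJ)/def2-SVP in the gas phase that comes to -7.4 kcal/mol.

Back to the barrier, this time set against the level where the geometry was found. In electronic energy in the gas phase, the change from B3LYP-D3(BJ)/def2-SVP to B3LYP/def2-SVP//B3LYP-D3(BJ)/def2-SVP raises the barrier, counted from the separated molecules, by 5.1 kcal/mol. For the remaining level, in electronic energy in the gas phase, the change from B3LYP-D3(BJ)/def2-SVP to M06-2X/def2-TZVP//B3LYP-D3(BJ)/def2-SVP raises the barrier, counted from the separated molecules, by 12.4 kcal/mol.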